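In `N[C:7](=O)[C@H:5]1C[NH:8]1` a three-membered ring holds the nitrogen N8, a methylene carbon and the stereocentre C5. N8 carries a hydrogen. C5 carries the primary amide group through the carbonyl carbon C7, which is also bonded to an oxygen and an amino nitrogen. In the product `N[C:7](=O)[NH+:8]1[CH-:5]C1` the same amide group sits on N8, which is now drawn with a positive formal charge, and C5 is drawn with a negative one. Two bonds change: C7-N8 forms and C7-C5 breaks. C7, C5 and N8 are the three reacting atoms, and at the transition state they make up a ring of three.

From the structures one would expect a costly step. The forecaster reasoned that a product with separated charges and nothing around it to support them should lie high above the neutral amide. It concluded that such a climb should put the transition state late, and it expected a geometry there close to the product. On the course of the bond changes, the forecaster pictured the lone pair of the ring nitrogen attacking the carbonyl carbon as the easy part. It judged the departure of a carbanion to be the hard part, since the forecaster thought it a poor leaving group. The new bond was therefore expected to be in place while the old one still held, and the forecaster expected an addition and then a fragmentation over a single saddle, a path in two stages. For the height, the forecaster argued that cleaving a carbon-carbon bond to leave a carbanion should be expensive even with a cationic nitrogen next to it.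

Two conventions are needed for following the path. For the energies, the level is B3LYP-D3(BJ)/def2-SVP in the gas phase and the energies are given in electronic energy, unless something else is named; a barrier is counted from the minimum at the reactant end of the path. For the bonds, the bond orders are of Wiberg's kind, in the IAO basis and the charges are IAO charges.

The place to look at the reactant end is the distance between C7 and N8, two atoms that are not bonded in the drawn reactant. The calculation finds that at 3% of the stretch of the path in which the bonds change the electronic energy at B3LYP-D3(BJ)/def2-SVP in the gas phase is 29.1 kcal/mol above the minimum at the reactant end of the path, with C7-N8 at 2.04 Å (bond order 0.10), C7-C5 at 1.51 Å (0.93).

How do the two bonds share the stretch that comes next? According to the calculation, C7-N8 reaches half of its change at 40% of the stretch of the path in which the bonds change, whereas C7-C5 reaches half of its change at 68% of that stretch. On the sequence: the blind forecast that C7-N8 would change before C7-C5 along the path holds: along the path C7-N8 changes before C7-C5. On the number of stages: the forecast that the path would run in two stages does not hold: along the path the bonds change in one stage.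

Where does the saddle point stand in all this? The calculation shows that the transition state lies at 72% of the stretch of the path in which the bonds change, and at the transition state, C7-N8 is further along than C7-C5. On its position: the blind forecast that the transition state would be late holds: judged by how far the bond changes have come, the transition state is late.

The energy at that saddle is the next question. The calculation gives a barrier of 70.0 kcal/mol in electronic energy above the minimum at the reactant end of the path at B3LYP-D3(BJ)/def2-SVP in the gas phase. On the same geometries a second functional gives a barrier of 68.2 kcal/mol in electronic energy above the minimum at the reactant end of the path at ωB97M-V/def2-TZVP//B3LYP-D3(BJ)/def2-SVP in the gas phase. On the height: the blind forecast of 55.0 kcal/mol for the barrier in electronic energy above the minimum at the reactant end of the path at B3LYP-D3(BJ)/def2-SVP in the gas phase came out 15.0 kcal/mol too low.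

What remains is the product end, where the amide group should be looked for on N8 and the contact of C7 with C5 is the one to check. There the calculation finds that at 100% of the stretch of the path in which the bonds change the electronic energy at B3LYP-D3(BJ)/def2-SVP in the gas phase is 65.2 kcal/mol above the minimum at the reactant end of the path, with C7-N8 at 1.45 Å (bond order 0.90), C7-C5 at 2.20 Å (0.14).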